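Two bonds have to break in `CC(C)(C)[C:1]1=[CH:6][CH2:3][N:2]=[N:9][CH2:8]1>>CC(C)(C)[C:1]([CH:6]=[CH2:3])=[CH2:8].[N:2]#[N:9]`: C3-N2 and C8-N9. No bond forms between atoms that were apart in the reactant; the other changes are changes of order among bonds already there. C3-C6 rises to a double bond, C1-C8 rises to a double bond, C6-C1 drops to a single bond and N9-N2 rises to a triple bond.

What does the reactant look like as drawn? It is a six-membered ring of four carbons and two nitrogens. C1 carries the tert-butyl group and a double bond to C6, which bears one hydrogen. C3 is a methylene group between C6 and N2. N2 is double-bonded to N9, and C8, another methylene group, links N9 back to C1.

Which atoms leave the ring? The two nitrogens are neighbours, and each is held to the carbon framework by one single bond. With C3-N2 and C8-N9 broken, N2 and N9 stand alone as the dinitrogen molecule `N#N`.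

What remains of the ring? A chain of four carbons remains, C8, C1, C6 and C3 in that order, open at both ends. The ring double bond of the reactant lay between the two inner carbons, C1 and C6. In the product the double bonds lie at the two outer links, C1-C8 and C3-C6, and the link C6-C1 between them is single. The product is the diene `[CH2:3]=[CH:6][C:1](=[CH2:8])C(C)(C)C`, with the tert-butyl group on the inner carbon C1 and methylene ends at C8 and C3.

What does the tert-butyl group do in the drawing? It stands on C1, outside the ring, and none of its bonds changes. The hydrogens on C3, C6 and C8 stay where they are, so the reaction moves no atom from one carbon to another.

How high is the barrier for losing dinitrogen from this ring? No structure was relaxed in a solvent: each number there rests on single points at the gas-phase geometries and is set against the gas phase; energies are electronic, at B3LYP-D3(BJ)/def2-SVP, the barrier counted from the minimum at the reactant end of the path; 0.5 kcal/mol or less counts as about the same. The calculation gives a barrier of 11.2 kcal/mol in the gas phase for this step. Acetonitrile raises the barrier by 2.1 kcal/mol in the conductor-like model and raises it by 2.9 kcal/mol in SMD. Toluene raises the barrier by 1.2 kcal/mol in the conductor-like model and raises it by 1.7 kcal/mol in SMD. In the conductor-like model the barrier comes out 0.9 kcal/mol higher in acetonitrile than in toluene.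

The charges are IAO charges. The labelled atoms as drawn are the ring carbons C1, C3, C6 and C8 and the ring nitrogens N2 and N9: C3-N2 and C8-N9 break, C3-C6 and C1-C8 rise to double bonds, C6-C1 drops to a single bond and N9-N2 rises to a triple bond. Signs aside, the labelled atoms bear about as much charge at the transition state as at the reactant end of the path. In every 100 steps computed alike whose labelled atoms bear about as much charge, signs aside, at the transition state, acetonitrile in the conductor-like model lowers the barrier in 51, raises it in 16 and leaves it about the same in 33: this step belongs to the 16 with the higher barrier; in SMD acetonitrile raises this step's barrier.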